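At the reactant end of the path, every bond stands as drawn in `COC[C:2]([CH-:1][N+:7](C)=[CH2:4])=[C:5](C)[CH3:9]`. The step as a whole is `COC[C:2]([CH-:1][N+:7](C)=[CH2:4])=[C:5](C)[CH3:9]>>COC/[C:2](=[CH:1]/[N:7](C)[CH3:4])[C:5](C)=[CH2:9]`. As drawn, from left to right, this step is a [1,6] shift of hydrogen from a methyl group, cis to the dipole on the far carbon of the vinyl group, to the methylene end of a vinyl azomethine ylide, giving an N-methyl-1-aminodiene.

In the reactant, N7 carries the formal positive charge, bears a methyl group and is double-bonded to C4, a methylene carbon with two hydrogens. C1 carries the formal negative charge and one hydrogen, and it links N7 to C2. C2 bears a methoxymethyl group and is double-bonded to C5. C5 bears two methyl groups: C9 is one of them, and H9 is one of the three hydrogens on C9. Counting along the chain C9, C5, C2, C1, N7, C4 gives six atoms, with the atom that loses H9 at one end and the atom that receives it at the other.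

The drawings fix what has to change. H9-C9 breaks and H9-C4 forms, and these are the two bonds to hydrogen that the step exchanges. Around the chain, C9-C5 rises to a double bond and C5-C2 drops to a single bond, while C2-C1 rises to a double bond and N7-C4 drops to a single bond. The drawn product, `[CH2:9]=[C:5](C)/[C:2](=[CH:1]\[N:7](C)[CH3:4])COC`, is neutral: N7 has three single bonds, one of them to C4, which has become a methyl group, and C5 ends up with a methylene group.

What the drawings leave open concerns the path itself. In the account of that path, unless the sentence names something else, read every energy as electronic energy at B3LYP-D3(BJ)/def2-SVP in the gas phase and every barrier as measured from the minimum at the reactant end of the path. Likewise, bond orders are Wiberg bond orders in the IAO basis and charges are IAO charges.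

Where does the transition state lie? The transition state is reached at 45% of the stretch of the path in which the bonds change. For H9, the atom that moves from C9 to C4, once 45% of the stretch of the path in which the bonds change lies behind, the electronic energy at B3LYP-D3(BJ)/def2-SVP in the gas phase has come to 3.5 kcal/mol above the minimum at the reactant end of the path; H9-C4 measures 1.54 Å (bond order 0.34), H9-C9 measures 1.27 Å (0.60).

How high is the barrier to this transfer of H9? The climb comes out as a 3.5 kcal/mol barrier in electronic energy above the minimum at the reactant end of the path at B3LYP-D3(BJ)/def2-SVP in the gas phase. Beside it stands a 7.1 kcal/mol barrier in electronic energy above the minimum at the reactant end of the path at ωB97M-V/def2-TZVP//B3LYP-D3(BJ)/def2-SVP in the gas phase.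

What share of their change in bond order have the forming and the breaking bond made at the transition state? The two forming and breaking bonds have made 33% of their change in bond order at the transition state, on average: by that measure (under 40% early, over 60% late) it is early; where it lies on the way, in per cent of the stretch, is another measure. The path has a single stage.

Where does H9 stand on the far side of the barrier? Once 73% of the stretch of the path in which the bonds change lies behind, the electronic energy at B3LYP-D3(BJ)/def2-SVP in the gas phase has come to 10.1 kcal/mol below the minimum at the reactant end of the path; H9-C4 measures 1.13 Å (bond order 0.81), H9-C9 measures 1.72 Å (0.13). The path goes on beyond the point at 73% of that stretch: the energy there is still 13.4 kcal/mol above the minimum at the product end of the path. The step as a whole carries a reaction energy that comes to -23.5 kcal/mol in electronic energy between the minima at the two ends of the path at B3LYP-D3(BJ)/def2-SVP in the gas phase.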